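Bonds in `COC(=O)[C:4]1=[C:2](Br)[N:5](C)[C:7](=[O:9])[C:10]1=[O:1]>>COC(=O)[C:4](/[C:2](Br)=[N:5]/C)=[C:10]=[O:1].[C-:7]#[O+:9]`: none to make, and two to break, N5-C7 and C7-C10, both on C7. As drawn, from left to right, this step is a loss of carbon monoxide from a pyrrole-2,3-dione to an imidoylketene. The reactant `COC(=O)[C:4]1=[C:2](Br)[N:5](C)[C:7](=[O:9])[C:10]1=[O:1]` is a five-membered ring of C2, C4, C10, C7 and N5. C7 and C10 are neighbouring ring carbonyl carbons, carrying O9 and O1. N5 carries a methyl group, C2 carries the bromine, and C4 carries the methyl ester group, with C2 and C4 joined by the ring's double bond. Cutting N5-C7 and C7-C10 frees C7 with O9 as `[C-:7]#[O+:9]`, drawn with a formal minus on C7 and a formal plus on O9. C7-O9 rises to a triple bond there. The other product is `C/[N:5]=[C:2](\Br)[C:4](=[C:10]=[O:1])C(=O)OC`, an open chain. In it N5-C2 rises to a double bond, C4-C2 drops to a single bond and C10-C4 rises to a double bond. N5 ends with two neighbours, C2 and its methyl group, and C10 ends with two, C4 and O1. Every structure stays as optimised in the gas phase; a solvent model changes the energy alone; every barrier here is an electronic energy at B3LYP-D3(BJ)/def2-SVP; as its zero a barrier has the reactant at its lowest located minimum. The barrier of this step is 45.9 kcal/mol in a conductor-like polarizable continuum model of acetonitrile, 46.9 kcal/mol in the SMD (solvation model based on density) continuum model of acetonitrile, and the shift is +1.0 kcal/mol. Among the steps counted for the class, 245 in all, the shift of the barrier has +1.6 kcal/mol as its median and +1.3 kcal/mol to +1.9 kcal/mol as the span of eight in ten; this step belongs to those counted and lies below that span. As for a further step of this class, the barrier in the SMD model of acetonitrile is estimated as the one in the conductor-like model of acetonitrile plus 1.6 kcal/mol; the margin on that is 0.3 kcal/mol, the span's greatest distance from the median; what the margin covers is the shift's spread among the counted steps, not a model's error. This step's barrier by the rule is 45.9 kcal/mol plus 1.6 kcal/mol, which is 47.5 kcal/mol, while the SMD model of acetonitrile gives 46.9 kcal/mol; the two lie 0.6 kcal/mol apart, outside the margin; had nothing been added, 1.0 kcal/mol would lie between the two.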